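Look at this step: `C[C:4](=[CH2:6])[O:1][CH2:2][C:5]#[C:7]c1ccccc1F>>C[C:4]([CH2:6][C:7](c1ccccc1F)=[C:5]=[CH2:2])=[O:1]`. The forecaster thought at once of six atoms in one ring. As drawn, from left to right, this step is a propargyl Claisen-type [3,3]-sigmatropic rearrangement to an allene.

What can you read off the drawing? O1 is bonded to C4 and to C2. C4 carries a methyl group and a double bond to C6. C2 is bonded to C5, and C5 is triple-bonded to C7, which bears the fluorophenyl ring. In the product, C6-C7 is a new bond and O1-C2 is lost. C4-O1 gains double-bond character in the ketone, and C6-C4 drops to a single bond. C2-C5 rises to a double bond, and C5-C7, triple as drawn, ends as one of the two double bonds of the allene.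

Now reason as the forecaster did, with nothing but those structures. The forecaster pictured C6 attacking C7 with O1-C2 letting go in the same event. How high should the barrier be? The forecaster reasoned that gaining a ketone and an allene should pull the barrier down. It thought that the methyl group on C4 should help at the carbonyl end. It also expected the aryl ring on C7 to help somewhat by spreading the charge at that end. Against this, bending the linear alkyne into the ring should cost energy. The forecaster concluded with one figure for the barrier.

And the geometry? The forecaster judged that O1-C2 would be stretched past its normal length. It expected C6-C7 to be still long at the saddle point. The forecaster reasoned that a step of this kind would have its transition state central on the path.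

Now you can open the calculation. Unless something else is named, barriers are counted from the minimum at the reactant end of the path and given in free energy (low modes after Grimme, 1 M), in the gas phase, at ωB97M-V/def2-TZVP//B3LYP-D3(BJ)/def2-SVP. How high is the climb? Level after level on the same structures (the saddle point and the minima on both sides, from B3LYP-D3(BJ)/def2-SVP), the barrier in free energy (low modes after Grimme, 1 M) above the minimum at the reactant end of the path in the gas phase reads 23.2 kcal/mol at B3LYP-D3(BJ)/def2-SVP, 22.3 kcal/mol at B3LYP-D3(BJ)/def2-TZVP, 27.2 kcal/mol at ωB97X-D/6-311+G(d,p), 28.4 kcal/mol at ωB97X-D/def2-TZVP and 27.4 kcal/mol at ωB97M-V/def2-TZVP. The blind forecast of 29.0 kcal/mol for the barrier in free energy (low modes after Grimme, 1 M) above the minimum at the reactant end of the path at ωB97M-V/def2-TZVP//B3LYP-D3(BJ)/def2-SVP in the gas phase lies 1.6 kcal/mol over the calculated value and counts as a hit.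

What about the two ends of the path? The calculation assigns the step a -24.6 kcal/mol reaction energy in free energy (low modes after Grimme, 1 M) between the minima at the two ends of the path at ωB97M-V/def2-TZVP//B3LYP-D3(BJ)/def2-SVP in the gas phase.

Now take the bond that breaks. The optimised structures give O1-C2 measuring 1.42 Å at the reactant end of the path and O1-C2 measuring 1.81 Å at the transition state. The forecast of 1.95 Å for O1-C2 is 0.14 Å longer than the calculated value and counts as a hit.

What about the new bond? The saddle point has C6-C7 measuring 2.20 Å. The forecast of 2.25 Å for C6-C7 is 0.05 Å longer than the calculated value and counts as a hit. For comparison, you have C6-C7 measuring 1.53 Å at the product end of the path.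

One more question remains, and it needs a convention: bond orders are Wiberg bond orders in the IAO basis and charges are IAO charges, at B3LYP-D3(BJ)/def2-SVP. How far have the two reacting bonds come? The saddle point carries a bond order of 0.51 for O1-C2 at the transition state and a bond order of 0.33 for C6-C7. O1-C2 has covered 46% of the way to its product bond order. C6-C7 has covered 34% of the way to its product bond order. On average the two forming and breaking bonds stand at 40% of their change in bond order. Around the ring, you find a bond order of 1.33 for C4-O1 and a bond order of 1.38 for C2-C5. The carbon chain adds a bond order of 1.47 for C6-C4 and a bond order of 2.32 for C5-C7. The calculation also gives a synchronicity of 0.85 at the transition state. The blind forecast that the transition state would be central holds: this is a central transition state.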